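`O=[c:1]1[o:9][n:4][c:5](-[c:7]2ccc(C(F)F)cc2)[o:3]1>>O=[C:1]=[O:9].FC(F)c1cc[c:7]([N:4]=[C:5]=[O:3])cc1`

`CC(C)c1cc[c:7](-[c:5]2[n:4][o:9][c:1](=O)[o:3]2)cc1>>CC(C)c1cc[c:7]([N:4]=[C:5]=[O:3])cc1.O=[C:1]=[O:9]`

The two reactions drawn here belong to one class: read from left to right, each is a loss of carbon dioxide from a dioxazolone to an isocyanate (the Lossen type).

The single change between the two structures is one substituent on the benzene ring: the difluoromethyl member carries a difluoromethyl group at the position where the isopropyl member carries an isopropyl group. Each reactant consists of a five-membered heterocycle joined through one carbon-carbon bond to a para-disubstituted benzene ring. Going round the heterocycle, one meets the carbonyl carbon C1, the oxygen O9, the nitrogen N4, the carbon C5 and the oxygen O3, and C1 also bears an exocyclic oxygen. The benzene carbon C7 is attached to C5.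

The same bonds change in both reactions. C7-N4 forms, while C7-C5, N4-O9 and C1-O3 break, which opens the heterocycle and exchanges the partner of C7 from carbon to nitrogen. C5-O3 rises to a double bond, and O9-C1 rises to a double bond. The changed group stands on the ring carbon para to C7, three bonds from C7 across the benzene ring. It sits on no atom that gains or loses a bond, and on no neighbour of such an atom. Each reaction gives two molecules: carbon dioxide, built from C1, O9 and the exocyclic oxygen, and an aryl isocyanate, in which N4 is bonded to C7 and the atoms N4, C5 and O3 make up the isocyanate group.

Both members' barriers are counted from the reactant at its lowest located minimum; no structure is optimised anew in the solvent model: the geometries are the gas-phase ones; two barriers that lie 1.0 kcal/mol or less apart count as too close to call; the numbers compared are electronic energies at B3LYP-D3(BJ)/def2-SVP.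

In the gas phase one finds a barrier of 42.4 kcal/mol for the difluoromethyl member and of 42.0 kcal/mol for the isopropyl member; the gap, 0.4 kcal/mol, is too close to call.

In a conductor-like polarizable continuum model of acetonitrile, the difluoromethyl member has a barrier of 42.1 kcal/mol and the isopropyl member one of 41.0 kcal/mol: the isopropyl member has the lower barrier, by 1.1 kcal/mol.

Between the gas phase and the conductor-like model of acetonitrile the two barriers move by -0.3 kcal/mol (the difluoromethyl member) and -1.0 kcal/mol (the isopropyl member); the gap between the two, counted as the isopropyl member's barrier less the difluoromethyl member's, changes from -0.4 kcal/mol to -1.1 kcal/mol, by 0.7 kcal/mol.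

Taking the counted pairs of the class together, 269 pairs of 190 reactions, by size, the median move is 0.7 kcal/mol for a barrier and 0.4 kcal/mol for a gap, and eight gaps of ten move by 0.9 kcal/mol or less; among the 63 pairs with a called gap in the gas phase the order is the same in the conductor-like model of acetonitrile for 51, the other way round for none and too close to call for 12; this pair is among those counted.

With a further pair of the class in view, what the gap is in the gas phase serves as the estimate in the conductor-like model of acetonitrile, and eight of ten stay within 0.9 kcal/mol of that; the barriers themselves move somewhat further: 0.7 kcal/mol in the median against 0.4 kcal/mol, less than twice as far; what is counted is what the change of medium does to a pair's gap, not the error of the continuum model.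

This pair's own move of the gap, 0.7 kcal/mol, lies within the 0.9 kcal/mol that covers eight cases of ten; the order of the two is too close to call in the gas phase and called in the conductor-like model of acetonitrile, with the isopropyl member the lower.

How often such an estimate holds was counted on some computed cases of the class; for further cases it may hold less often.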